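`CC(C)O[C@H:1]1[CH2:8][C@@H:3]2[CH:11]=[CH:4][C@H:10]1[CH:9]=[CH:7]2>>CC(C)O[CH:1]=[CH2:8].[cH:3]1[cH:11][cH:4][cH:10][cH:9][cH:7]1`

`O=C(C(F)(F)F)[C@@H:1]1[CH2:8][C@@H:3]2[CH:11]=[CH:4][C@H:10]1[CH:9]=[CH:7]2>>O=C(C(F)(F)F)[CH:1]=[CH2:8].[cH:3]1[cH:11][cH:4][cH:10][cH:9][cH:7]1`

Taken from left to right as drawn, each of the two reactions is a retro-Diels-Alder loss of an alkene from a bicyclooctadiene to an arene.

The isopropoxy member and the trifluoroacetyl member share one carbon frame and one ring product. On the left-hand side of each stands a single bicyclic molecule: the bridgehead carbons C3 and C10 are linked by three two-carbon bridges, C11-C4, C9-C7 and C1-C8. On the right-hand side of each stand two separate molecules: benzene, made of C3, C11, C4, C10, C9 and C7, and an alkene made of C1 and C8. Two bonds are gone on the right, C3-C8 and C10-C1. C1-C8 rises to a double bond. C3-C11, C3-C7, C4-C10 and C10-C9, single on the left, are benzene ring bonds on the right, and so are C11-C4 and C9-C7, double on the left. The one group that changes stands on C1 on both sides, on an atom whose bonds change. In the isopropoxy member it is the isopropoxy group, joined to C1 through its oxygen. In the trifluoroacetyl member it is the trifluoroacetyl group, joined to C1 through its carbonyl carbon. On the left, C1 is bonded to C10 and C8; on the right, C8 is its alkene partner.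

One definition serves both members: right-hand side less left-hand side, taken between the separate, relaxed molecules of the two sides; a difference of 1.0 kcal/mol or less is too close to call; above that, the lower reaction energy is the more negative or less positive one; structures are not part of the comparison: reactants and products are the gas-phase ones in both media; the level B3LYP-D3(BJ)/def2-SVP and electronic energy are common to the four reaction energies.

For the reaction energy in the gas phase the calculation returns -9.4 kcal/mol for the isopropoxy member and -5.1 kcal/mol for the trifluoroacetyl member; the isopropoxy member's reaction energy is the lower of the two, by 4.3 kcal/mol.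

In a conductor-like polarizable continuum model of toluene, -9.9 kcal/mol is computed as the reaction energy of the isopropoxy member, -6.0 kcal/mol as that of the trifluoroacetyl member, so that the isopropoxy member lies 3.9 kcal/mol lower.

Run the trifluoroacetyl member's reaction forwards and the isopropoxy member's backwards, on paper: the energy of that exchange is the trifluoroacetyl member's reaction energy less the isopropoxy member's.

As the medium changes, the isopropoxy member's reaction energy shifts by -0.5 kcal/mol, the trifluoroacetyl member's by -0.9 kcal/mol; the difference between the two changes by 0.4 kcal/mol, from +4.3 kcal/mol to +3.9 kcal/mol.

Within the class (74 counted pairs from 79 reactions), one reaction energy shifts by 0.7 kcal/mol and a pair's difference by 0.1 kcal/mol (median sizes); in eight pairs out of ten the difference changes by 0.4 kcal/mol at most; of 34 pairs with a lower member in the gas phase, that member is still the lower in the conductor-like model of toluene in 33, the other one in none, and the call is too close in 1; the pairs counted for the class include this pair.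

Given a further pair from this class, take the difference as it stands in the gas phase and use that value in the conductor-like model of toluene: eight pairs out of ten stay within 0.4 kcal/mol; the lower member stays the lower in 33 of 34 pairs that can be ranked; a difference changes by 0.1 kcal/mol in the median, a reaction energy on its own shifts by 0.7 kcal/mol: at least twice as much; the 0.4 kcal/mol reflects how the differences scatter, not how accurate the continuum model is.

Held against that rule, this pair's difference changes by 0.4 kcal/mol, within the rule's 0.4 kcal/mol; the isopropoxy member stays the lower member, in the gas phase and in the conductor-like model of toluene.

How often such an estimate holds was counted on some computed cases of the class; for further cases it may hold less often.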